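`CO[C:1]1=[N:2][C@H:3](C(=O)N(C)C)[CH2:9]1`

A: Look at what hangs on the ring. The reactant has a four-membered ring holding one nitrogen and three carbons. A methoxy group sits on C1, the ring carbon that is double-bonded to N2. A dimethylamide group sits on C3, which also bears one hydrogen and is a stereocentre. C9 is a plain methylene, joined to both C1 and C3.

B: And the step itself?

A: As drawn, it is `CO[C:1]1=[N:2][C@H:3](C(=O)N(C)C)[CH2:9]1>>CO[C:1](/[N:2]=[CH:3]\C(=O)N(C)C)=[CH2:9]`.

B: How would you class that?

A: The step drawn here, read from left to right, is a four-electron ring opening of a 1-azetine.

B: Read the bonds off the two structures for me.

A: C9-C3 breaks, so the ring is gone. C9-C1 rises to a double bond, which leaves C9 as a methylene end. N2-C3 rises to a double bond, and C1-N2 drops to a single bond. The methoxy group stays on C1 and the dimethylamide group stays on C3.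

B: Then what is open? How high is the barrier? Where on the path does the transition state lie? How many stages does the path have? How much of the C9-C3 bond remains at the top?

A: Those need two conventions. What follows is electronic energy at B3LYP-D3(BJ)/def2-SVP in the gas phase wherever nothing else is named, with each barrier counted from the minimum at the reactant end of the path. Bond orders are Wiberg bond orders in the IAO basis and charges are IAO charges.

B: Where does the transition state lie, then?

A: The transition state comes at 46% of the stretch of the path in which the bonds change, and judged by how far the bond changes have come, the transition state is central.

B: What do we look at in the molecule there?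

A: The breaking contact between C9 and C3 is the place to look: at 46% of the stretch of the path in which the bonds change the electronic energy at B3LYP-D3(BJ)/def2-SVP in the gas phase is 36.5 kcal/mol above the minimum at the reactant end of the path, with C9-C3 at 2.18 Å (bond order 0.52).

B: And the barrier for the step?

A: The calculation finds a barrier of 36.5 kcal/mol in electronic energy above the minimum at the reactant end of the path at B3LYP-D3(BJ)/def2-SVP in the gas phase. Right beside it stands a barrier of 40.8 kcal/mol in electronic energy above the minimum at the reactant end of the path at ωB97M-V/def2-TZVP//B3LYP-D3(BJ)/def2-SVP in the gas phase.

B: How many stages are there?

A: The path has a single stage.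

B: At what point is the C9-C3 bond half changed?

A: C9-C3 is half changed at 47% of the stretch of the path in which the bonds change.

B: Go further along the path. What remains between C9 and C3 once the top lies behind us?

A: At 76% of the stretch of the path in which the bonds change the electronic energy at B3LYP-D3(BJ)/def2-SVP in the gas phase is 25.5 kcal/mol above the minimum at the reactant end of the path, with C9-C3 at 2.48 Å (bond order 0.18). At 76% of that stretch the path is not yet at its end: the energy there lies 17.3 kcal/mol above the minimum at the product end of the path. The step as a whole has a reaction energy in electronic energy between the minima at the two ends of the path at B3LYP-D3(BJ)/def2-SVP in the gas phase that comes to 8.2 kcal/mol.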